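`C/[CH:4]=[CH:7]\[C:9](O)=[C:3](\N)O`

Hydroxyl and amino groups share the terminal diene carbon C3, a second hydroxyl group sits next to it on C9, and a methyl group sits on the other terminal carbon C4, in the step `C/[CH:4]=[CH:7]\[C:9](O)=[C:3](\N)O>>C[C@H:4]1[CH:7]=[C:9](O)[C@:3]1(N)O`. In this step, as in every member of its class, a carbon-carbon bond forms, a carbon-carbon single bond becomes a double bond and two carbon-carbon double bonds become single bonds; the members are steps that start from one molecule, all from a public data set and recomputed here. The sorting looks at the changing bonds and at which of them share an atom, at nothing beyond in the molecule; the members hold up to 10 non-hydrogen atoms.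

The reactant is an open-chain conjugated diene with the four carbons C4, C7, C9 and C3 in a row; its double bonds are C4-C7 and C3-C9, joined through the single bond C9-C7. C4 and C7 each carry one hydrogen. As drawn, the methyl group and C9 stand cis across the C4-C7 double bond, and the amino group stands trans to C7 across the C3-C9 double bond. The chain ends C3 and C4 join in a new bond, C3-C4. C3-C9 drops to a single bond, C7-C4 drops to a single bond, and C9-C7 rises to a double bond. At the saddle point the reacting atoms form a ring of four atoms. The product is a cyclobutene: C3 is now a saturated ring carbon with its hydroxyl and amino groups, C4 a saturated ring carbon with its methyl group and one hydrogen, and both are stereocentres as drawn.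

Gas phase, electronic energies, barriers from the minimum at the reactant end of the path; the geometries come from B3LYP-D3(BJ)/def2-SVP. The barrier of this step: 46.5 kcal/mol at B3LYP/def2-SVP; 45.6 kcal/mol at B3LYP-D3(BJ)/def2-SVP; the move, -0.9 kcal/mol. In its class, 388 steps computed alike, the same change comes to -0.5 kcal/mol in the median and to between -1.2 kcal/mol and +0.1 kcal/mol in eight of ten: this step lies inside that span. In the median the class hardly moves, by -0.5 kcal/mol: what matters is the allowance; what carries over to a next step computed alike is the barrier at B3LYP/def2-SVP plus the class's median, with an allowance of 0.7 kcal/mol, as an estimate of the barrier at B3LYP-D3(BJ)/def2-SVP: it held in eight of ten or more of these steps. This step itself: 46.5 kcal/mol at B3LYP/def2-SVP against 45.6 kcal/mol at B3LYP-D3(BJ)/def2-SVP, 0.9 kcal/mol apart; with the median added 46.0 kcal/mol, 0.4 kcal/mol apart: within the allowance. This step is itself among the 388 steps counted.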